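Notes on one swap. The alkene is `[CH2:6]=[CH:8]COC`: C6 is the bare methylene end and C8 carries the methoxymethyl group. The azide is either `CC(C)(C)[N:2]=[N+:1]=[N-:4]` or `C[Si](C)(C)[N:2]=[N+:1]=[N-:4]`, and the group that changes, tert-butyl or trimethylsilyl, sits on N2 itself. For the tert-butyl member the drawn reaction is `CC(C)(C)[N:2]=[N+:1]=[N-:4].COC[CH:8]=[CH2:6]>>COC[C@H:8]1[N:4]=[N:1][N:2](C(C)(C)C)[CH2:6]1`. N2-C6 forms, N4-C8 forms, and a ring of five atoms closes through N2, N1, N4, C8 and C6. The swapped group therefore stands directly on an atom that takes a new bond.

The forecaster reasoned that the long silicon-nitrogen bond would hold the methyl groups away from N2. It argued that this would ease the forming N2-C6 bond and the bending of the azide. The forecaster pictured the three methyl groups of the tert-butyl group sitting close to N2, where C6 would have to approach. It thought that the low-lying antibonding orbitals of silicon would lower the empty orbital of the azide and make it a better partner for the filled orbital of the alkene. The forecaster concluded that the trimethylsilyl member should have the lower barrier, and it guessed a size for the gap.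

Barriers are counted from the separated molecules; unless something else is named they are given in electronic energy, in the gas phase, at ωB97M-V/def2-TZVP//B3LYP-D3(BJ)/def2-SVP. The direction of the change: the blind forecast that the trimethylsilyl member would have the lower barrier does not hold: the barrier in electronic energy above the separated molecules at ωB97M-V/def2-TZVP//B3LYP-D3(BJ)/def2-SVP in the gas phase for the tert-butyl member, 19.8 kcal/mol, is lower than that for the trimethylsilyl member, 22.3 kcal/mol. The blind forecast of 2.5 kcal/mol for the gap by which the trimethylsilyl member would lie below the other, both barriers taken in electronic energy above the separated molecules at ωB97M-V/def2-TZVP//B3LYP-D3(BJ)/def2-SVP in the gas phase, came out 5.0 kcal/mol too large. Going from the tert-butyl to the trimethylsilyl group on N2, the barrier in electronic energy above the separated molecules at ωB97M-V/def2-TZVP//B3LYP-D3(BJ)/def2-SVP in the gas phase of the trimethylsilyl member lies 2.5 kcal/mol above that of the tert-butyl member.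

Now the two transition states, one feature at a time. The bond orders are of Wiberg's kind, in the IAO basis and the charges are IAO charges, at B3LYP-D3(BJ)/def2-SVP. The transition state is early in both members. The swapped group stands on N2, and that atom is where I look next. The charge on N2 at the transition state of the tert-butyl member, -0.21 e, is more positive than that at the transition state of the trimethylsilyl member, -0.43 e. Then the two new bonds, N2-C6 at the swapped group and N4-C8 at the methoxymethyl carbon. At the transition state of the tert-butyl member, N4-C8 and N2-C6 are about equally far along. For the remaining reacting atoms and the two bonds as a pair, the two members are about the same in the mean share of their change in bond order that the two forming bonds have made, the charge on N4, the charge on C6, the charge on C8 and the synchronicity, all at the transition state.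

At the end of the step, with each ring closed, the reaction energy in electronic energy between the separate, relaxed molecules of the two sides at ωB97M-V/def2-TZVP//B3LYP-D3(BJ)/def2-SVP in the gas phase for the trimethylsilyl member, -25.3 kcal/mol, is higher than that for the tert-butyl member, -30.0 kcal/mol. Last item, for my later self to weigh against the gap above: the barrier in electronic energy above the separated molecules at B3LYP-D3(BJ)/def2-SVP in the gas phase for the tert-butyl member, 14.3 kcal/mol, is lower than that for the trimethylsilyl member, 16.6 kcal/mol.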